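Here is the step for today: `Br[C:5](=[CH2:7])[CH:9]=[O:4].C1C[CH:3]=[CH:8]O1>>Br[C:5]1=[CH:9][O:4][C@H:3]2CCO[C@H:8]2[CH2:7]1`. What sits on the reacting atoms? In the open-chain molecule, a bromine sits on C5, C9 is an aldehyde carbon with O4 as its oxygen, and C7 is a methylene end, double-bonded to C5. In the other molecule, a five-membered ring with one oxygen, that ring oxygen sits on C8, and C8 is double-bonded to C3. The step drawn here, read from left to right, is a hetero-Diels-Alder reaction of a heterodiene with an alkene. Which part of your drawing is the heterodiene? It is the chain O4, C9, C5, C7 of the bromo aldehyde, and the alkene is C8-C3. Now look at the right-hand side and ask which bonds are new. You find C7-C8 and O4-C3, two bonds between the partners. What changes among the bonds already drawn on the left? C7-C5 drops to a single bond, C9-O4 drops to a single bond, and C8-C3 drops to a single bond. C5-C9 rises to a double bond. What stands on the right? One molecule with two rings: a six-membered ring of O4, C9, C5, C7, C8 and C3, sharing C8-C3 with the five-membered ring of the partner. C3 and C8 are drawn as stereocentres, each bearing one hydrogen. A single level serves throughout, B3LYP-D3(BJ)/def2-SVP in the gas phase, for geometries and harmonic frequencies too; the class is one in which two molecules become one; a reaction energy here is the product side's energy less the reactant side's, taken between the separate, relaxed molecules of the two sides; each species counts as an ideal gas at 1 atm, 298.15 K. In electronic energy the reaction energy is -32.1 kcal/mol, in free energy -13.1 kcal/mol: this step's correction comes to +19.0 kcal/mol. By itself the entropy term is +15.1 kcal/mol: of two molecules' translation and rotation only one molecule's is left in the product; the rest of the correction, +3.9 kcal/mol, is zero-point energy and thermal enthalpy. Taking every class together, over 22,021 computed steps in which two molecules become one, none larger than 28 non-hydrogen atoms, the corrections centre on a median of +18.1 kcal/mol, with four in five between +16.1 kcal/mol and +19.7 kcal/mol; for a similar step of a class not counted here: add 18.1 kcal/mol to its electronic reaction energy; margin 2.0 kcal/mol. That margin comes from the classes counted, most of them cycloadditions, and does not hold for every class: many steps that join two molecules add only about 15 kcal/mol. +19.1 kcal/mol is the median correction of 174 counted steps of this one class; four in five of them lie from +18.3 kcal/mol to +19.8 kcal/mol; the step told here stands inside that range. For a further step of the class: add 19.1 kcal/mol to its electronic reaction energy to obtain the one in free energy; margin 0.8 kcal/mol, that range's farthest reach from its median; the margins told here describe the correction's spread, not the reaction energy's accuracy. Here the rule by the count of molecules yields -14.0 kcal/mol and the calculation -13.1 kcal/mol: a gap of 0.9 kcal/mol, inside that rule's margin of 2.0 kcal/mol. Worked with the class's median, -32.1 kcal/mol plus 19.1 kcal/mol comes to -13.0 kcal/mol, 0.1 kcal/mol from the computed -13.1 kcal/mol, inside the class's margin of 0.8 kcal/mol; of the two the class's rule lands nearer.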